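`C[C:4](C)=[CH2:6].Clc1ccc([C:7](=[O:1])[O:8][OH:9])cc1>>C[C:4]1(C)[CH2:6][O:9]1.Clc1ccc([C:7]([OH:1])=[O:8])cc1`

`C[C:4](C(F)F)=[CH2:6].Clc1ccc([C:7](=[O:1])[O:8][OH:9])cc1>>C[C@@:4]1(C(F)F)[CH2:6][O:9]1.Clc1ccc([C:7]([OH:1])=[O:8])cc1`

Read from left to right, both reactions drawn here are of one class: each is an epoxidation of an alkene by a peracid (the Prilezhaev reaction).

The methyl member and the difluoromethyl member share their oxidant, para-chloroperbenzoic acid. This is a benzene ring with chlorine on one carbon and, at the opposite ring position, the peracid group. In that group C7 is double-bonded to O1 and single-bonded to O8, O8 is bonded to O9, and O9 carries H9. Both alkenes also share a terminal methylene carbon, C6, double-bonded to C4.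

The drawn bond changes are the same in both reactions. O9 is transferred to the alkene: C6-O9 forms, C4-O9 forms and O9-O8 breaks. H9 is transferred within the peracid group: O9-H9 breaks and H9-O1 forms. C7-O1 drops to a single bond, O8-C7 rises to a double bond, and C6-C4 drops to a single bond.

In the methyl member, C4 bears two methyl groups. In the difluoromethyl member, one of these is replaced by a difluoromethyl group, whose carbon carries two fluorines and one hydrogen. This group sits directly on C4, an atom that forms a new bond to O9, and its carbon is two bonds from C6.

Each reaction gives two products. One is an epoxide with a three-membered ring. C4, C6 and O9 are its ring atoms. In the difluoromethyl member, C4 of the epoxide is a stereocentre, drawn as one enantiomer. The other product, common to both reactions, is para-chlorobenzoic acid, with the former H9 on O1 and with O8 as its carbonyl oxygen.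

Which barrier is the lower is said only for gaps over 1.0 kcal/mol; the two barriers have the same kind of zero: the separated molecules; no structure is optimised anew for the other kind of energy: geometries and harmonic frequencies are those of B3LYP-D3(BJ)/def2-SVP; the level and the medium stay the same throughout: B3LYP-D3(BJ)/def2-SVP, in the gas phase; to get the zero-point-corrected energy, the harmonic vibrations' zero-point energy is added to the electronic energy.

In electronic energy, the methyl member has a barrier of 9.5 kcal/mol and the difluoromethyl member one of 13.0 kcal/mol: the two lie 3.5 kcal/mol apart, and the methyl member has the lower barrier.

In the zero-point-corrected energy the calculation gives 9.3 kcal/mol for the methyl member and 12.6 kcal/mol for the difluoromethyl member, a gap of 3.3 kcal/mol with the methyl member as the lower.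

Going from electronic energy to the zero-point-corrected energy, the barrier of the methyl member moves by -0.2 kcal/mol, that of the difluoromethyl member by -0.4 kcal/mol; the gap between the two, counted as the difluoromethyl member's barrier less the methyl member's, changes from +3.5 kcal/mol to +3.3 kcal/mol, by 0.2 kcal/mol.

For the 551 pairs counted in this class, which 404 reactions make up, by size, the median move is 0.2 kcal/mol for a barrier and 0.1 kcal/mol for a gap, and eight gaps of ten move by 0.3 kcal/mol or less; among the 390 pairs with a called gap in electronic energy the order is the same in the zero-point-corrected energy for 380, the other way round for none and too close to call for 10; this pair is among those counted.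

Turning to a further pair of the class, the gap in the zero-point-corrected energy is estimated as the gap in electronic energy, plus or minus 0.3 kcal/mol in eight cases of ten; a single barrier is another matter: its median move, 0.2 kcal/mol, is at least twice the gap's, 0.1 kcal/mol; what is counted is what the change of the kind of energy does to a pair's gap, not the error of the harmonic treatment.

Here the gap moves by 0.2 kcal/mol, which is within the allowance of 0.3 kcal/mol; the methyl member has the lower barrier in electronic energy and in the zero-point-corrected energy alike: the order holds.

How often such an estimate holds was counted on some computed cases of the class; for further cases it may hold less often.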